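`FC(F)(F)O[C@H:6]1[CH2:1][C:5](c2ccccc2)=[N:2]1>>FC(F)(F)O/[CH:6]=[N:2]/[C:5](c1ccccc1)=[CH2:1]`

`c1ccc(O[C@@H:6]2[CH2:1][C:5](c3ccccc3)=[N:2]2)cc1>>c1ccc(O/[CH:6]=[N:2]/[C:5](c2ccccc2)=[CH2:1])cc1`

Taken from left to right as drawn, each of the two reactions is a four-electron ring opening of a 1-azetine.

The single change between the two structures is the group on C6: a trifluoromethoxy group in the trifluoromethoxy member, a phenoxy group in the phenoxy member. On the left-hand side of each reaction stands one molecule built around a ring of four atoms. Going round that ring, C6 is bonded to C1, C1 to C5, C5 to N2 by a double bond, and N2 back to C6. C1 is a methylene carbon, C5 carries a phenyl group, and C6 carries one hydrogen beside the varied group. On the right-hand side stands one open-chain molecule, whose chain runs from the methylene end C1 through C5 and N2 to C6. The bond C1-C6 breaks, so the ring is gone. C1-C5 rises to a double bond, N2-C6 rises to a double bond, and C5-N2 drops to a single bond. The varied group stands on C6 on both sides, and C6 is an atom whose bonds change: on the left-hand side it is a ring atom bonded to C1 and N2, on the right-hand side a chain atom doubly bonded to N2. The oxygen of the group is bonded directly to C6. The rest of the group lies further off, behind that oxygen: the trifluoromethyl carbon in the trifluoromethoxy member, the ring of the phenoxy group in the phenoxy member.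

Right-hand side less left-hand side, taken between the reactant and the product, each at its lowest located minimum: that is either member's reaction energy; reactants and products keep their gas-phase structures, and the solvent model is applied to these in a single-point calculation; the reaction energies compared are electronic ones, from the single level B3LYP-D3(BJ)/def2-SVP; lower means further towards the negative; at 1.0 kcal/mol or less apart, two reaction energies are too close to call.

In the gas phase, -6.8 kcal/mol is computed as the reaction energy of the trifluoromethoxy member, -8.4 kcal/mol as that of the phenoxy member; the difference comes to 1.6 kcal/mol, and the lower value belongs to the phenoxy member.

For the reaction energy in a conductor-like polarizable continuum model of toluene the calculation returns -5.8 kcal/mol for the trifluoromethoxy member and -7.4 kcal/mol for the phenoxy member; the phenoxy member's reaction energy is the lower of the two, by 1.6 kcal/mol.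

On paper, the phenoxy member's reaction forwards and the trifluoromethoxy member's backwards add up to an exchange, whose energy is the phenoxy member's reaction energy less the trifluoromethoxy member's.

Between the gas phase and the conductor-like model of toluene the shifts in reaction energy are +1.0 kcal/mol for the trifluoromethoxy member, +1.0 kcal/mol for the phenoxy member: the difference stays at -1.6 kcal/mol, the same to the tenth.

The count for this class covers 313 pairs built from 264 reactions: the median sizes are 0.5 kcal/mol for the shift of a reaction energy and 0.2 kcal/mol for the change of a difference; in eight pairs out of ten the change stays at 0.5 kcal/mol or less; 232 pairs can be ranked in the gas phase, and in the conductor-like model of toluene the ranking is unchanged in 225, reversed in none and lost, as too close, in 7; this pair was itself counted for the class.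

For one more pair from the class, the difference in the gas phase serves as the estimate in the conductor-like model of toluene, to within 0.5 kcal/mol eight times out of ten; the lower member stays the lower in 225 of 232 pairs that can be ranked; single reaction energies are shifted at least twice as much, 0.5 kcal/mol against 0.2 kcal/mol in the median; the counts compare one setting with the other and give no verdict on the continuum model.

In this pair the difference is the same to the tenth at both settings, within the rule's 0.5 kcal/mol; and the phenoxy member keeps the lower reaction energy from the gas phase to the conductor-like model of toluene.

How often such an estimate holds was counted on some computed cases of the class; for further cases it may hold less often.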